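`c1cc([C:9]2=[CH:3][CH2:7]O[CH2:1]2)co1`

What has to be made and broken at H1-H7, H1-C1 and C7-H7 in `c1cc([C:9]2=[CH:3][CH2:7]O[CH2:1]2)co1>>c1cc(-[c:9]2[cH:3][cH:7]o[cH:1]2)co1.[H][H]`?

The step drawn here, read from left to right, is a loss of dihydrogen from a five-membered ring (a 1,4-elimination across the ring).

What is the reactant? It is `[CH:3]1=[C:9](c2ccoc2)[CH2:1]O[CH2:7]1`. Its five-membered ring holds C9, C3, C7, one oxygen atom and C1, in that order around the ring. C9 carries a double bond to C3, and C3 a single bond to C7. C7 and C1 each carry a single bond to the oxygen atom, and C1 a single bond to C9.

What sits on each of these atoms? C1 bears H1 and a second hydrogen, and C7 bears H7 and a second hydrogen. C3 bears one hydrogen. C9 bears no hydrogen; its third neighbour is a furan ring, bonded through a carbon that is separated from the oxygen of that furan by one further carbon. That furan ring is drawn the same on both sides of the arrow and holds no labelled atom.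

Which hydrogens are lost? H1 is lost from C1 and H7 from C7, the two ring carbons bonded to the oxygen atom. H1-C1 breaks, C7-H7 breaks, and H1-H7 forms, which gives `[H][H]`. The second hydrogens on C1 and C7 stay in place.

What becomes of the ring? C9-C3 drops to a single bond, while C1-C9 rises to a double bond and C3-C7 rises to a double bond. In `c1cc(-[c:9]2[cH:3][cH:7]o[cH:1]2)co1` the ring is itself a furan, bonded through C9 to the other furan, and C1, C3 and C7 each bear one hydrogen.

In this class one molecule passes through the saddle point; level, geometries and harmonic frequencies: B3LYP-D3(BJ)/def2-SVP; an ideal gas, 298.15 K, 1 atm; barriers count from the reactant at its lowest located minimum.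

From electronic to Gibbs free energy a barrier adds three changes: zero-point energy, thermal enthalpy, and entropy times minus the temperature.

A correction of -4.3 kcal/mol leads from 52.4 kcal/mol in electronic energy to 48.1 kcal/mol in free energy.

159 reactions of the class are counted: their median correction is -4.1 kcal/mol, and four of five run from -4.8 kcal/mol to -3.7 kcal/mol; here it lies inside that range.

What to try on a further reaction of the class: take off 4.1 kcal/mol, allow a margin of 0.7 kcal/mol; at least four cases in five stayed inside that.

What the median correction gives here, 48.3 kcal/mol, misses the computed 48.1 kcal/mol by 0.2 kcal/mol: inside the margin.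

How often such an estimate holds was counted on some computed cases of the class; for further cases it may hold less often.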